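`COC(=O)C[C@:2]12[N:1]=[N:8][C@H:3]([N:10]=[N:6]1)[C:11](C)=[CH:5]2`

The bonds that have to break are C2-N6 and C3-N10, in `COC(=O)C[C@:2]12[N:1]=[N:8][C@H:3]([N:10]=[N:6]1)[C:11](C)=[CH:5]2>>COC(=O)C[c:2]1[n:1][n:8][cH:3][c:11](C)[cH:5]1.[N:10]#[N:6]`. As drawn, from left to right, this step is a retro-Diels-Alder loss of dinitrogen from the bicyclic adduct of an azine and an alkyne. The reactant `COC(=O)C[C@:2]12[CH:5]=[C:11](C)[C@H:3]([N:8]=[N:1]1)[N:10]=[N:6]2` is a cage of two bridgehead carbons, C2 and C3, tied by three bridges of two atoms each, and all three bridges are drawn double: N1-N8, N6-N10 and C5-C11. C2 bears the methylene arm of the methyl ester besides N1, N6 and C5. C3 bears one hydrogen besides N8, N10 and C11. C11 carries a methyl group and C5 one hydrogen. The step needs no new bond between atoms that start apart. The N6-N10 bridge comes away as `[N:10]#[N:6]`, and N6-N10 rises to a triple bond. What stays behind is the newly aromatic six-membered ring of `COC(=O)C[c:2]1[cH:5][c:11](C)[cH:3][n:8][n:1]1`, a pyridazine made up of C2, N1, N8, C3, C11 and C5. In it C2-N1, C2-C5, C3-N8 and C3-C11 gain double-bond character, while N1-N8 and C5-C11, drawn double in the reactant, take on single-bond character. Outside the ring, C2 now bears the ester arm and C3 its hydrogen, and each of these two carbons has three neighbours. Harmonic frequencies, geometries and energies all come from B3LYP-D3(BJ)/def2-SVP; an ideal gas, 1 atm, 298.15 K; both barriers are heights above the reactant at its lowest located minimum; throughout this class one molecule passes through the saddle point. Three terms lead from the electronic barrier to the free energy of activation: zero-point energy, thermal enthalpy, and minus the temperature times the entropy, each as a change. This step's barrier goes from 1.0 kcal/mol in electronic energy to 0.3 kcal/mol in free energy: by -0.7 kcal/mol. Over 53 counted steps of the class: a median correction of -0.8 kcal/mol, -1.0 kcal/mol to -0.7 kcal/mol for four in five; this step's correction lies at the upper end of that range. Take 0.8 kcal/mol off a further step's electronic barrier to estimate its barrier in free energy; of the class's counted steps at least four in five lay within the margin, 0.2 kcal/mol. For this step the median correction gives 0.2 kcal/mol, the computed barrier 0.3 kcal/mol: a gap of 0.1 kcal/mol, inside the margin.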